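`C[N+:7](=[CH2:5])[N-:4]C(=O)c1ccccc1.[CH:3]#[CH:9]`

The bonds to be made, C5-C3 and N4-C9, and the bonds that lose order, C5-N7 and C3-C9, all lie in this reaction: `C[N+:7](=[CH2:5])[N-:4]C(=O)c1ccccc1.[CH:3]#[CH:9]>>C[N:7]1[CH2:5][CH:3]=[CH:9][N:4]1C(=O)c1ccccc1`. The step drawn here, read from left to right, is a 1,3-dipolar cycloaddition of an azomethine imine to an alkyne.

The azomethine imine `[CH2:5]=[N+:7](C)[N-:4]C(=O)c1ccccc1` offers a chain of three atoms: C5, N7 and N4. C5 is a methylene carbon with two hydrogens, joined to N7 by a double bond. N7 carries the formal positive charge and a methyl group, and a single bond links it to N4. N4 carries the formal negative charge and a benzoyl group, whose carbonyl carbon stands directly on N4 and bears the phenyl ring. The alkyne `[CH:3]#[CH:9]` is acetylene itself: C3 and C9 share a triple bond, each bears one hydrogen, and neither bears any other substituent.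

The two ends of the chain, C5 and N4, take up the two carbons of the alkyne. C5 bonds to C3, and N4 bonds to C9. Two bonds form, and the drawing marks none as broken outright. C5-N7 drops to a single bond, and C3-C9 goes from a triple to a double bond. What is new in the product `C[N:7]1[CH2:5][CH:3]=[CH:9][N:4]1C(=O)c1ccccc1` is a five-membered ring of N7, C5, C3, C9 and N4, with its one double bond between C3 and C9 and no formal charge on any atom. C5 is now a ring methylene, C3 and C9 each keep their hydrogen, and the two neighbouring ring nitrogens bear the methyl and the benzoyl group.

Both barriers count from the separated molecules, at B3LYP-D3(BJ)/def2-SVP in the gas phase, with geometries and harmonic frequencies of that level; in this class two molecules meet at the saddle point. Added here is the change in zero-point energy, the energy that a molecule's vibrations keep even at absolute zero. A correction of +1.1 kcal/mol leads from 5.4 kcal/mol in electronic energy to 6.5 kcal/mol with zero-point energy. Four in five of 54 counted reactions of the class show a correction from +0.7 kcal/mol to +1.2 kcal/mol, median +1.0 kcal/mol. A margin of 0.3 kcal/mol around the electronic barrier plus 1.0 kcal/mol took in at least four in five of these reactions: keep it for a further reaction. For this reaction the sum is 6.4 kcal/mol, the computed barrier 6.5 kcal/mol: a gap of 0.1 kcal/mol, inside the margin.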